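Here is the starting molecule, `C[C:4](=O)[C@:8]1(C)[CH:7]=[CH:1][C:6]([N+](=O)[O-])=[CH:9]1`, and you should begin with what sits on it. The molecule has a five-membered carbon ring. Follow the ring round from C8: C7, C1, C6, C9, and back to C8. What does C8 carry? It carries a methyl group and an acetyl group, and the acetyl group is attached through its carbonyl carbon, C4. What stands next to C8? On one side you find C7 and on the other C9, and each of them bears one hydrogen. C6 carries the nitro group. The ring has its double bonds at C7-C1 and C6-C9, and C8 is its one saturated atom.

Now the fork. The acetyl group can leave C8 in two directions, and in both C4-C8 breaks. In the shift to the remote carbon, C4-C7 forms: `C[C:4](=O)[C@:8]1(C)[CH:7]=[CH:1][C:6]([N+](=O)[O-])=[CH:9]1>>C[C:4](=O)[C@H:7]1[C:8](C)=[CH:9][C:6]([N+](=O)[O-])=[CH:1]1`. The ring bonds reorganise with it. C8-C9 and C1-C6 rise to double bonds, while C7-C1 and C6-C9 drop to single bonds. In the shift towards the group, C4-C9 forms: `C[C:4](=O)[C@@:8]1(C)[CH:7]=[CH:1][C:6]([N+](=O)[O-])=[CH:9]1>>C[C:4](=O)[C@H:9]1[C:8](C)=[CH:7][CH:1]=[C:6]1[N+](=O)[O-]`. Here C8-C7 and C6-C1 rise to double bonds, while C9-C6 and C1-C7 drop to single bonds. The reactants drawn for the two shifts are mirror images, but either enantiomer can take either path. Where do the names come from? C9 stands next to the nitro-bearing C6, whereas C7 stands next to C1. What carries over into the products? Each keeps the methyl group on C8, and the ring carbon that took up the acetyl group is now the saturated one.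

What would a blind forecast say, with only the structures in hand? The forecaster reasoned that the acetyl group would move as an electrophilic fragment. It reasoned that negative charge would collect at the two ends of a three-carbon allylic piece of the ring. In the shift towards the group that piece would run from C7 through C1 to C6, with the nitro group on an end atom. The forecaster expected that the nitro group would lower the barrier there as a strong acceptor. In the remote shift the piece would run from C9 through C6 to C1, and the forecaster reasoned that the nitro group would sit on a node at its centre. The forecaster expected that the shift towards the group would have the lower barrier, and it guessed a size for the gap.

Unless the sentence names something else, read every energy as electronic energy at ωB97M-V/def2-TZVP on geometries from B3LYP-D3(BJ)/def2-SVP in the gas phase and every barrier as measured from the reactant at its lowest located minimum. On the ranking of the pair, the blind forecast that the shift towards the group path would have the lower barrier holds: the barrier in electronic energy above the reactant at its lowest located minimum at ωB97M-V/def2-TZVP//B3LYP-D3(BJ)/def2-SVP in the gas phase on the shift to the remote carbon path, 20.3 kcal/mol, is higher than that on the shift towards the group path, 19.0 kcal/mol. The blind forecast of 3.0 kcal/mol for the gap by which the shift towards the group path would lie below the other, both barriers taken in electronic energy above the reactant at its lowest located minimum at ωB97M-V/def2-TZVP//B3LYP-D3(BJ)/def2-SVP in the gas phase, came out 1.7 kcal/mol too large, which counts as a hit.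

Where does that leave the pair? Written as one gap, the barrier in electronic energy above the reactant at its lowest located minimum at ωB97M-V/def2-TZVP//B3LYP-D3(BJ)/def2-SVP in the gas phase of the shift to the remote carbon path lies 1.3 kcal/mol above that of the shift towards the group path. The shift towards the group path is favoured over the shift to the remote carbon path, of the paths computed.

Now look at the far ends of the two paths. What do the products come to against the reactant? In the calculation, the reaction energy in electronic energy between the reactant and the product, each at its lowest located minimum at ωB97M-V/def2-TZVP//B3LYP-D3(BJ)/def2-SVP in the gas phase on the shift towards the group path, -5.2 kcal/mol, is lower than that on the shift to the remote carbon path, -2.6 kcal/mol.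

Next come the transition states themselves, and for those you need two measures. The charges are IAO charges and the bond orders are of Wiberg's kind, in the IAO basis, at B3LYP-D3(BJ)/def2-SVP. How far has each shift come at its saddle point? The transition state is central in both paths. What about the two bonds that change, and the atoms that both paths share? The two paths are about the same in the mean share of their change in bond order that the two forming and breaking bonds have made, the charge on C4, the charge on C8 and the synchronicity, all at the transition state.

The paths part at the carbon that receives C4, which is C9 on one path and C7 on the other. What charge does that carbon carry at the saddle point? The calculation shows a charge of -0.15 e on C9 at the transition state of the shift towards the group path, beside a charge of -0.15 e on C7 at the transition state of the shift to the remote carbon path.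

One last question for you: how do the two barriers look on the level that supplied the geometries? The barrier in electronic energy above the reactant at its lowest located minimum at B3LYP-D3(BJ)/def2-SVP in the gas phase on the shift towards the group path, 16.2 kcal/mol, is lower than that on the shift to the remote carbon path, 17.5 kcal/mol.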